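`c1ccc(CN2C[C@@H]3O[C@H](C2)[O:2][C@H:3]3[C:6](=[O:4])[N:5]2[CH2:1]CSC[CH2:7]2)cc1`

On both sides of the step every bond stays in place: the benzyl group on the nitrogen of the bicyclic acetal cage, the ring holding sulfur, and the carbonyl carbon C6 joined to C3, O4 and N5. The structure is `c1ccc(CN2C[C@@H]3O[C@H](C2)[O:2][C@H:3]3[C:6](=[O:4])[N:5]2[CH2:1]CSC[CH2:7]2)cc1`. The moving part is C6-N5, which ties the carbonyl to the nitrogen of the sulfur ring. The step is a rotation about the bond from carbon to nitrogen in a tertiary amide. The methylene carbons C1 and C7 sit on N5 within that ring and travel around this axis, with the cage carbon C3 on the far end of the carbonyl. The source of both energies and geometries is OrbMol v2, a neural network potential.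

The forecaster saw a tertiary amide and reasoned that turning about C6-N5 would break the sharing of the nitrogen lone pair with the carbonyl, a cost mistakenly taken to be felt in full in the gas phase, where no polar surroundings helped the charge-separated ground state; in fact the lack of that help lowers the cost. The electron-withdrawing oxygen O2 on C3 seemed to make the carbonyl a little more demanding of that lone pair, which pushed the barrier up. The bulky bicyclic acetal appeared to crowd C1 in the planar ground state, and twisting relieved that strain, which pulled the barrier down, and the forecaster let the two effects roughly cancel. C1 and C7 looked like equivalent methylene groups of a ring symmetric through sulfur, and the end state was taken as the start with the two positions swapped. The forecaster therefore put the energy difference near zero and slightly positive, on the view that the start was the minimum. At the transition state the nitrogen was pictured going pyramidal, with the C6-N5 bond losing its double-bond character and stretching.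

Energies come first, then geometry. The zero is the starting minimum, in gas-phase electronic energy. The path crosses a saddle point 12.4 kcal/mol above the start. The path was followed from one initial conformer. The second minimum sits 2.4 kcal/mol below the first, leaving 14.8 kcal/mol for the reverse step. The potential imitates ωB97M-V with def2-TZVPD. On the barrier the forecaster offered 15.5 kcal/mol, which is 3.1 kcal/mol too high. The guess for the end minus the start, 0.2 kcal/mol, ended up 2.6 kcal/mol too high.

The ring carbons trace the turn. In the first minimum C7 stands on the side of O4, and in the second minimum C1 does. The dihedral angle O4-C6-N5-C7 runs from about 0° through 68° at the saddle to about -160°. In the first minimum the torsion O4-C6-N5-C1 is about 175°, at the transition state -55°, in the second minimum about 0°. At the saddle point C7 and C1 straddle the carbonyl plane and lean toward O4. Attention then moves to the nitrogen and its bond to the carbonyl. The total of the bond angles around N5 moves from 360° through about 330° at the saddle point to 357°. C6-N5 comes to 1.44 Å at the saddle, against 1.37 Å in the first minimum and 1.36 Å in the second minimum. For the axis at the transition state the guess, 1.44 Å, equals what was computed. The carbonyl and its link to the acetal cage come next. In the first minimum C6-O4 is 1.21 Å, at the transition state 1.20 Å, in the second minimum 1.22 Å. At the saddle point C6-C3 reads 1.52 Å; it is 1.54 Å in the first minimum and 1.53 Å in the second minimum. At the saddle point the dihedral angle O4-C6-C3-O2 comes to -6°; it is about 10° in the first minimum and about -165° in the second minimum. A turn about C6-C3 comes with the motion. Only one of the two ways over the top was calculated.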